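`c1ccc([C:1]#[N+:4][N-:2][C:5](C2CC2)=[CH2:9])cc1`

The bonds that have to be made and broken lie along the chain C1, N4, N2, C5, C9 in `c1ccc([C:1]#[N+:4][N-:2][C:5](C2CC2)=[CH2:9])cc1>>c1ccc([C:1]2=[N:4][N:2]=[C:5](C3CC3)[CH2:9]2)cc1`.

The step drawn here, read from left to right, is a 1,5-electrocyclisation of an N-vinyl nitrile imine.

What is the starting molecule? It is an open chain with a substituent at each of two carbons. C1 is attached to a phenyl ring and is joined by a triple bond to N4. N4 is joined by a single bond to N2, and N2 by a single bond to C5. C5 is attached to a cyclopropyl group and is joined by a double bond to C9, the methylene end of the chain, which bears two hydrogens.

Where are the formal charges? As drawn, N4 carries a positive charge and N2 a negative charge. C1, C5 and C9 carry none.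

Which bond is made? C1-C9 forms, and this new bond joins the two ends of the chain. No bond breaks outright.

Which bonds change their order as drawn? C1-N4 drops from a triple to a double bond. N2-C5 rises to a double bond. C5-C9 drops to a single bond. N2-N4 is drawn as a single bond on both sides of the arrow.

What stays as it is? The phenyl ring remains on C1 and the cyclopropyl group remains on C5. The two hydrogens remain on C9.

What is new in the product? It holds a new five-membered ring of two adjacent nitrogen atoms and three carbon atoms, with two carbon-nitrogen double bonds. The drawn structure carries no formal charges, and the ring methylene carbon C9 now lies between C1 and C5.

Counted from the reactant at its lowest located minimum; in this class one molecule passes through the saddle point; all at B3LYP-D3(BJ)/def2-SVP, geometries and harmonic frequencies too, as an ideal gas at 298.15 K and 1 atm. The Gibbs free energy of activation is the electronic barrier plus the changes in zero-point energy and thermal enthalpy, plus the entropy term, which is minus the temperature times the change in entropy. A correction of +0.8 kcal/mol leads from 16.5 kcal/mol in electronic energy to 17.3 kcal/mol in free energy. By itself the entropy term is +2.1 kcal/mol: on one molecule's way to the saddle point, translation and nearly all rotation stay as they were. In the 99 reactions counted for this class the median correction is +0.7 kcal/mol, four in five from -0.1 kcal/mol to +1.2 kcal/mol; here it lies inside that range. Among these reactions a correction of +0.7 kcal/mol brought the electronic barrier to the one in free energy, within a margin of 0.8 kcal/mol, in at least four cases in five. This reaction's own sum, 17.2 kcal/mol, misses the computed 17.3 kcal/mol by 0.1 kcal/mol: inside the margin.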